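The reactant is `O=[c:7]1[o:3][c:4](-c2cccc(Cc3ccccc3)c2)[n:1][s:2]1`, and it holds a five-membered ring. C4 carries the aryl group, a benzene ring with a benzyl substituent meta to the attachment point, and its neighbours in the ring are O3 and N1. C7 is the carbonyl carbon: it bears the exocyclic oxygen, and its ring neighbours are O3 and S2. S2 closes the ring by joining N1 to C7. The two benzene rings hold no labelled atom, so for the bookkeeping I leave them aside.

The whole step as drawn: `O=[c:7]1[o:3][c:4](-c2cccc(Cc3ccccc3)c2)[n:1][s:2]1>>O=[C:7]=[O:3].c1ccc(Cc2cccc([C:4]#[N+:1][S-:2])c2)cc1`. The right side has two species, `O=C=O` and `[S-][N+]#Cc1cccc(Cc2ccccc2)c1`.

Atom by atom, then. Start with C7. On the left it has three neighbours, the exocyclic oxygen, O3 and S2. On the right it has two neighbours, both oxygens, each joined to it by a double bond. S2-C7 breaks, and C7-O3 rises to a double bond. C7, O3 and the exocyclic oxygen come away as carbon dioxide.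

Next C4. C4-O3 breaks, and that leaves C4 with the aryl carbon and N1 as its neighbours. C4-N1 is a ring bond on the left and the triple bond of the nitrogen-containing product on the right. N1 keeps its two neighbours, C4 and S2, and it is drawn with a formal positive charge in that product. S2 has N1 as its one remaining neighbour and is drawn with a formal negative charge. The reactant as drawn has no formal charges.

My tally of the drawn changes: two bonds break, both of them ring bonds, and no new connection between atoms appears. The ring is gone on the right side, and an open chain of aryl carbon, C4, N1 and S2 remains.

Each number in a solvent rests on single points at the gas-phase geometries, in electronic energy at B3LYP-D3(BJ)/def2-SVP, and is set against the gas phase; the barrier is counted from the minimum at the reactant end of the path; up to 0.5 kcal/mol counts as about the same. For this fragmentation the calculation finds a barrier of 33.5 kcal/mol in the gas phase. The conductor-like model lowers the barrier by 1.2 kcal/mol in acetonitrile and lowers it by 0.6 kcal/mol in toluene. SMD lowers the barrier by 1.5 kcal/mol in acetonitrile and lowers it by 0.9 kcal/mol in toluene. For each solvent the two continuum models, the conductor-like one and SMD, give barriers within 0.5 kcal/mol of each other. By charge is meant the IAO charge. The labelled atoms are the ring atoms as drawn, N1, S2, O3, C4 and C7: C4-O3 and S2-C7 break, and C4-N1 and C7-O3 gain bond order. Signs aside, the labelled atoms bear 0.19 e less charge at the transition state than at the reactant end of the path. In every 100 steps computed alike whose labelled atoms bear over 0.10 e less charge, signs aside, at the transition state, acetonitrile in the conductor-like model lowers the barrier in 31, raises it in 34 and leaves it about the same in 35: this step belongs to the 31 with the lower barrier; in SMD acetonitrile lowers this step's barrier. On the same geometries the more reliable ωB97M-V/def2-TZVP gives this step a gas-phase barrier of 41.0 kcal/mol.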